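On seeing the structures, the forecaster thought that neither reacting unit was electronically activated. The step as drawn: `CC(C)[C:3](/[CH:7]=[CH:9]/COC[CH:2]=[CH2:4])=[CH2:6]>>CC(C)[C:3]1=[CH:7][C@@H:9]2COC[C@@H:2]2[CH2:4][CH2:6]1`. The step drawn here, read from left to right, is an intramolecular Diels-Alder reaction.

Reading the drawing: C3 carries the isopropyl group and belongs to the diene C6, C3, C7, C9. The alkene C2-C4 is tied to that diene by a three-atom chain of carbon, oxygen and carbon, which runs from C9 to C2. C9-C2 and C6-C4 form, closing a six-membered ring of carbons, and the chain closes a five-membered ring holding the oxygen. C7-C3 rises to a double bond. C9-C7, C3-C6 and C2-C4 each drop to a single bond.

To the forecaster the alkene was a plain allyl ether. The forecaster pictured the isopropyl group as weakly donating and mostly a presence near C6. It reasoned that the barrier should therefore be that of an unactivated thermal step. The short tether should lower this somewhat through entropy and preorganization. Bending the tether into a five-membered ring should raise it a little, and the isopropyl group beside C6 should do the same.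

The forecaster assumed that both new bonds would form in one asynchronous event. The forecaster reasoned that the short chain would hold C9-C2 close, so that bond should be the shorter one. The forecaster expected C6-C4 to be the longer one, since it would have to reach across next to the isopropyl-bearing carbon. The forecaster argued that trading two pi bonds for two sigma bonds should make the step strongly exothermic, so the transition state should not be late. The forecaster judged that partial bond lengths in the usual window would make it central and not early.

Now the calculation, item by item, energies first. The transition state here is the cis one. Energies are given in electronic energy with zero-point energy at ωB97M-V/def2-TZVP//B3LYP-D3(BJ)/def2-SVP in the gas phase and a barrier is counted from the minimum at the reactant end of the path, unless something else is named. What does the path look like? The path has a single stage, and the saddle point carries a single imaginary frequency of 491i cm-1.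

Does a continuum medium matter for the climb? At B3LYP-D3(BJ)/def2-SVP, in electronic energy, the SMD (solvation model based on density) continuum model of toluene in place of the gas phase moves the barrier, counted from the reactant at its lowest located minimum, by 0.0 kcal/mol: the two values count as about the same. At B3LYP-D3(BJ)/def2-SVP, in electronic energy, the SMD (solvation model based on density) continuum model of acetonitrile in place of the gas phase moves the barrier, counted from the reactant at its lowest located minimum, by 0.1 kcal/mol: the two values count as about the same.

How high is the climb in the gas phase? One set of structures, the saddle point and the minima on both sides as optimised at B3LYP-D3(BJ)/def2-SVP, gives a barrier in electronic energy with zero-point energy above the minimum at the reactant end of the path in the gas phase of 18.6 kcal/mol at B3LYP-D3(BJ)/def2-SVP, 20.9 kcal/mol at B3LYP-D3(BJ)/def2-TZVP, 22.6 kcal/mol at M06-2X/6-311+G(d,p), 23.4 kcal/mol at M06-2X/def2-TZVP and 24.0 kcal/mol at ωB97M-V/def2-TZVP. The blind forecast of 26.0 kcal/mol for the barrier in electronic energy with zero-point energy above the minimum at the reactant end of the path at ωB97M-V/def2-TZVP//B3LYP-D3(BJ)/def2-SVP in the gas phase was 2.0 kcal/mol too high, which counts as a hit. Next comes a -39.0 kcal/mol reaction energy between the minima at the two ends of the path, in electronic energy with zero-point energy at ωB97M-V/def2-TZVP//B3LYP-D3(BJ)/def2-SVP in the gas phase.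

On to the geometry, one forming bond at a time. The optimised saddle point has a C9-C2 distance of 2.29 Å at the transition state. The forecast of 2.15 Å for C9-C2 was 0.14 Å too short, which counts as a hit. For the other new bond it has a C6-C4 distance of 2.21 Å. The forecast of 2.35 Å for C6-C4 was 0.14 Å too long, which counts as a hit. Side by side, C6-C4 at the transition state, 2.21 Å, is shorter than C9-C2, 2.29 Å. The forecast that C9-C2 would be the shorter of the two does not hold. For scale, the product end of the path has a C9-C2 distance of 1.54 Å at the product end of the path and a C6-C4 distance of 1.53 Å.

Then the electronic side. By bond order is meant the Wiberg bond order in the IAO basis, by charge the IAO charge, at B3LYP-D3(BJ)/def2-SVP. At the outer diene carbon the pair to read is C6 with a charge of -0.30 e at the reactant end of the path and C6 with a charge of -0.25 e at the transition state. At the alkene's outer carbon the pair is C4 with a charge of -0.29 e at the reactant end of the path and C4 with a charge of -0.27 e at the transition state.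

The saddle point has a bond order of 0.31 for C9-C2 and a bond order of 0.39 for C6-C4. Around the old diene it has a bond order of 1.35 for C7-C3 and a bond order of 1.51 for C9-C7. The remaining two entries are a bond order of 1.48 for C3-C6 and a bond order of 1.53 for C2-C4.

In the motion across the saddle point, of the stretching of the two forming bonds in the imaginary mode, C9-C2 makes up 41%, and of the stretching of the two forming bonds in the imaginary mode, C6-C4 makes up 59%.

How far have the forming bonds come? C9-C2 has made 31% of its change in bond order at the transition state, and C6-C4 has made 38% of its change in bond order. On average the two forming bonds stand at 35% of their change in bond order, and the structure has a synchronicity of 0.90 at the transition state. The blind forecast that the transition state would be central does not hold: this is an early transition state.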